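Three amino groups sit around the reacting atoms of `C=[CH:3]/[CH:4]=[C:8](/N)[N:7](N)N`: one on C8 and two on N7, the nitrogen bonded to C8. As drawn, the step is `C=[CH:3]/[CH:4]=[C:8](/N)[N:7](N)N>>N[C:8]#[CH:4].C=[CH:3][N:7](N)N`. What changes in this step is this: a carbon-nitrogen bond forms, a carbon-carbon bond breaks, a carbon-nitrogen bond breaks and a carbon-carbon double bond becomes a triple bond; the class of this step holds steps that start from one molecule, taken from a public data set and computed anew, that share one pattern of such changes with it. Of a structure only the changing bonds, and which of them have an atom in common, decide on membership; 10 non-hydrogen atoms is the largest member's size. The reactant is an open-chain diene. A terminal methylene group is double-bonded to C3, C3 is singly bonded to C4, and C4 is double-bonded to C8. C3 and C4 each bear one hydrogen, while C8 bears none: its two substituents beyond C4 are the amino group and N7. N7 has three single bonds, one to C8 and one to each of its amino groups, and carries no hydrogen. The reacting atoms form an open chain as drawn, running N7, C8, C4, C3, with the two ends unbonded. At the saddle point, these atoms form a ring. Across that ring, N7-C3 forms, while C4-C3 and N7-C8 both break, and one molecule becomes two. C8-C4 rises to a triple bond in `[CH:4]#[C:8]N`, where C8 bears the amino group and C4 bears its hydrogen. In `C=[CH:3][N:7](N)N`, C3 bears N7 in place of C4. Barriers from the minimum at the reactant end of the path, in electronic energy, in the gas phase, on geometries optimised at B3LYP-D3(BJ)/def2-SVP. From M06-2X/def2-TZVP to ωB97M-V/def2-TZVP this step's barrier goes from 83.8 kcal/mol to 83.5 kcal/mol: by -0.3 kcal/mol. In its class, 56 steps computed alike, the same change comes to -1.4 kcal/mol in the median and to between -2.4 kcal/mol and -0.4 kcal/mol in eight of ten: this step lies over the upper end of that span. For a next step computed alike expect the barrier at ωB97M-V/def2-TZVP within 1.0 kcal/mol of its barrier at M06-2X/def2-TZVP plus the class's median: eight of ten or more of the counted steps lay inside. With nothing added this step's barriers at M06-2X/def2-TZVP and at ωB97M-V/def2-TZVP lie 0.3 kcal/mol apart; adding the median gives 82.4 kcal/mol and leaves 1.1 kcal/mol: outside the allowance; here the barrier at M06-2X/def2-TZVP taken as it is lies nearer than the sum. This step belongs to the 56 steps counted.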